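The bonds change in a ring of five atoms, and a careful reader asks what that ring is made of before asking anything else. The reaction as drawn is `C[Si](C)(C)[N:4]=[N+:5]=[N-:3].Fc1ccccc1[C:1]#[CH:7]>>C[Si](C)(C)[n:4]1[n:5][n:3][c:1](-c2ccccc2F)[cH:7]1`. Three ring atoms come from `C[Si](C)(C)[N:4]=[N+:5]=[N-:3]`: the nitrogens N4, N5 and N3. N4 carries the trimethylsilyl group, N5 the formal positive charge and N3 the formal negative charge. The other two come from `Fc1ccccc1[C:1]#[CH:7]`: C1 carries the fluorophenyl ring, C7 carries a hydrogen, and the two share a triple bond.

What has to be settled here? Which carbon goes to which nitrogen. The two ends of the nitrogen chain can meet the two ends of the triple bond in two ways. On the path called substituted carbon at terminal nitrogen, N3-C1 forms and N4-C7 forms, giving `C[Si](C)(C)[n:4]1[cH:7][c:1](-c2ccccc2F)[n:3][n:5]1`. On the path called substituted carbon at substituted nitrogen, N4-C1 forms and N3-C7 forms, giving `C[Si](C)(C)[n:4]1[n:5][n:3][cH:7][c:1]1-c1ccccc1F`. Compare the two drawings. In the second product the trimethylsilyl group and the fluorophenyl ring stand on neighbouring ring atoms, N4 and C1. In the first, C7 and its hydrogen stand between those two atoms.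

Does this difference leave a mark on the barriers, on the reaction energies, on both, or on neither? And how far have the new bonds come when each path reaches its transition state? The drawings answer none of these questions, and each needs its own number.

Bond progress comes first, and it needs a yardstick: bond orders are Wiberg bond orders in the IAO basis, at B3LYP-D3(BJ)/def2-SVP. Take the path that joins C1 to N3. N4-C7 has covered 27% of the way to its product bond order at the transition state of the substituted carbon at terminal nitrogen path, and N3-C1 has covered 21% of the way to its product bond order. Now take the path that joins C1 to N4. N4-C1 has covered 21% of the way to its product bond order at the transition state of the substituted carbon at substituted nitrogen path, and N3-C7 has covered 27% of the way to its product bond order. In the calculation, the transition state is early in both paths. Set side by side, the two paths are about the same in the mean share of their change in bond order that the two forming bonds have made and the synchronicity, all at the transition state.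

With the bond orders in hand, what do the energies add? Before any energy can be read, its terms have to be stated: the setting, unless another is named: electronic energy, ωB97M-V/def2-TZVP//B3LYP-D3(BJ)/def2-SVP, the gas phase, with a barrier measured from the separated molecules. How high does each saddle point stand, then, and what separates them? From the substituted carbon at terminal nitrogen path to the substituted carbon at substituted nitrogen path the barrier in electronic energy above the separated molecules at ωB97M-V/def2-TZVP//B3LYP-D3(BJ)/def2-SVP in the gas phase goes down by 2.3 kcal/mol, from 22.6 kcal/mol to 20.3 kcal/mol. Both barriers now stand in the text, and the verdict can be placed beside them: the substituted carbon at substituted nitrogen path is favoured over the substituted carbon at terminal nitrogen path, of the paths computed.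

A sceptic still has two things to check. What about the products, those two drawings with their different neighbours? The reaction energy in electronic energy between the separate, relaxed molecules of the two sides at ωB97M-V/def2-TZVP//B3LYP-D3(BJ)/def2-SVP in the gas phase on the substituted carbon at terminal nitrogen path, -70.3 kcal/mol, is lower than that on the substituted carbon at substituted nitrogen path, -67.3 kcal/mol. One check remains for anyone wary of resting on a single method: the barrier in electronic energy above the separated molecules at B3LYP-D3(BJ)/def2-SVP in the gas phase on the substituted carbon at substituted nitrogen path, 13.5 kcal/mol, is lower than that on the substituted carbon at terminal nitrogen path, 17.4 kcal/mol.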